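Let us start with what is drawn. In `C[CH:4](C)[N+:1](N[O-:6])=[O:3]` the carbon C4 is bonded to the positively charged nitrogen N1, which also carries the doubly bonded O3 and a neighbouring nitrogen whose oxygen, O6, bears the negative charge. The step is `C[CH:4](C)[N+:1](N[O-:6])=[O:3]>>C[CH:4](C)[O:6]N[N:1]=[O:3]`. C4-N1 breaks and C4-O6 forms, so the alkyl group moves from nitrogen to oxygen across the intervening nitrogen. The second member, `C[C:4](C)(C)[N+:1](N[O-:6])=[O:3]`, has a methyl group where the other has a hydrogen, and that group sits directly on C4, the very atom that gives up one bond and takes on another.

What would one say from the structures alone? The forecaster pictured C4 bridging the two heteroatoms and thought that it would carry positive charge there. It reasoned that a further alkyl group on that carbon should stabilise such a charge. The forecaster argued that letting go of the nitrogen should also relieve the fully substituted carbon of some compression in the reactant. It expected the methyl member to have the lower barrier, with a clear gap between the two.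

Before any energy goes on the board, a word on conventions: what follows is electronic energy at ωB97M-V/def2-TZVP on geometries from B3LYP-D3(BJ)/def2-SVP in the gas phase wherever nothing else is named, with each barrier counted from the minimum at the reactant end of the path. Now, which of the two: the blind forecast that the methyl member would have the lower barrier holds: the barrier in electronic energy above the minimum at the reactant end of the path at ωB97M-V/def2-TZVP//B3LYP-D3(BJ)/def2-SVP in the gas phase for the methyl member, 47.1 kcal/mol, is lower than that for the hydrogen member, 50.5 kcal/mol. Written as one difference, the barrier in electronic energy above the minimum at the reactant end of the path at ωB97M-V/def2-TZVP//B3LYP-D3(BJ)/def2-SVP in the gas phase of the methyl member lies 3.4 kcal/mol below that of the hydrogen member. As for the size of that gap, the blind forecast of 5.0 kcal/mol for the gap by which the methyl member would lie below the other, both barriers taken in electronic energy above the minimum at the reactant end of the path at ωB97M-V/def2-TZVP//B3LYP-D3(BJ)/def2-SVP in the gas phase, came out 1.6 kcal/mol too large, which counts as a hit.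

Now we look at each saddle point in turn. One more convention is needed here: by bond order is meant the Wiberg bond order in the IAO basis, by charge the IAO charge, at B3LYP-D3(BJ)/def2-SVP. The methyl group stands on C4, and the bond we ask about to begin with is the one that C4 gives up. In the optimised structures, C4-N1 at the transition state of the hydrogen member, 2.29 Å, is shorter than that bond at the transition state of the methyl member, 2.43 Å. For the bond to oxygen, C4-O6 at the transition state of the methyl member, 2.36 Å, is longer than that bond at the transition state of the hydrogen member, 2.25 Å. Within each member we can ask which of the two bonds has come further: at the transition state of the hydrogen member, C4-N1 is further along than C4-O6, and C4-N1 is further along than C4-O6 at the transition state of the methyl member. On the place along the path, the transition state is central in both members.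

Then the charges on the three reacting atoms, member against member. On the migrating carbon, the charge on C4 at the transition state of the methyl member, 0.25 e, is more positive than that at the transition state of the hydrogen member, 0.09 e. On the nitrogen, the charge on N1 at the transition state of the methyl member, 0.10 e, is more negative than that at the transition state of the hydrogen member, 0.13 e, and on the oxygen, the charge on O6 at the transition state of the hydrogen member, -0.48 e, is more positive than that at the transition state of the methyl member, -0.51 e. Where the step ends is also on the board: the reaction energy in electronic energy between the minima at the two ends of the path at ωB97M-V/def2-TZVP//B3LYP-D3(BJ)/def2-SVP in the gas phase for the hydrogen member, -8.5 kcal/mol, is higher than that for the methyl member, -12.7 kcal/mol.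

How does the C4-N1 distance at the transition state go with the barrier in these two?

In this pair the lower barrier in electronic energy above the minimum at the reactant end of the path at ωB97M-V/def2-TZVP//B3LYP-D3(BJ)/def2-SVP in the gas phase goes with the longer C4-N1 distance at the transition state.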